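Which groups sit at the reacting atoms? The structures come first: `CC(=O)[N-:9][N+:6](C)=[CH2:8].CCO[C:7]#[CH:4]>>CCO[C:7]1=[CH:4][N:9](C(C)=O)[N:6](C)[CH2:8]1`. The step drawn here, read from left to right, is a 1,3-dipolar cycloaddition of an azomethine imine to an alkyne.

In the azomethine imine, N9 bears the formal negative charge and an acetyl group, and it is bonded to N6. N6 bears the formal positive charge and a methyl group. C8 is a methylene end, joined to N6 by a double bond. In the alkyne, C7 bears an ethoxy group through its oxygen, and C4 bears one hydrogen.

Which bonds are new? Two bonds form. C8-C7 links the methylene carbon to the carbon with the ethoxy group, and N9-C4 links the acetylated nitrogen to the carbon with the hydrogen.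

What becomes of the multiple bonds? The C8-N6 double bond drops to a single bond. C7-C4, a triple bond in the alkyne, is a double bond in the product. The formal charges on N6 and N9 are absent from the product.

What ring does the product contain? It has five atoms: C7, C4, N9, N6 and C8.

The geometries are those optimised in the gas phase, and a solvent model enters by single-point energies on them; barriers are heights above the separated molecules; the level is B3LYP-D3(BJ)/def2-SVP throughout, and the kind of energy is electronic. In the gas phase this step's barrier is 8.4 kcal/mol; in a conductor-like polarizable continuum model of acetonitrile it is 11.6 kcal/mol, and the shift is +3.2 kcal/mol. With 187 steps of this class counted, this change of medium moves the barrier by +3.1 kcal/mol in the median; +1.7 kcal/mol to +5.7 kcal/mol covers eight of ten steps; this step, itself counted, lies within that span. As for a further step of this class, to get the barrier in the conductor-like model of acetonitrile, add 3.1 kcal/mol to the one in the gas phase, the margin being 2.6 kcal/mol, the span's greatest distance from the median; such a margin leaves the continuum model's own error aside; more than half of the median shift is margin here (2.6 kcal/mol of 3.1 kcal/mol): the direction carries to a further step, the size much less so. On the present step 8.4 kcal/mol plus 3.1 kcal/mol comes out at 11.5 kcal/mol; the barrier computed in the conductor-like model of acetonitrile is 11.6 kcal/mol; the gap, 0.1 kcal/mol, lies inside the margin; had nothing been added, 3.2 kcal/mol would lie between the two.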